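Let us put the two partners on the board. The dipole is `CC(=O)/[CH:5]=[N+:7](/C)[O-:2]`: an acetyl group sits on C5, a methyl group sits on N7, and O2 carries the negative formal charge. The alkene is `COC[CH:3]=[CH2:6]`, where C3 bears a methoxymethyl group and C6 is a methylene end. For the second member we replace that group with cyclobutyl, as in `C1CC([CH:3]=[CH2:6])C1`, and we leave everything else as drawn. Two bonds must form, C5-C3 and O2-C6, and a ring closes through O2, N7, C5, C3 and C6. The double bonds C5-N7 and C3-C6 each drop to a single bond. For the methoxymethyl member we arrive at `COC[C@@H]1CON(C)[C@@H]1C(C)=O`. The group we changed therefore sits directly on an atom that receives a new bond.

The forecaster reasoned that the acetyl group would leave the dipole short of electrons. It argued that the pace should then hang on how well the group on C3 can push electrons toward the forming bond. The forecaster thought cyclobutyl would be a good donor into the alkene at a mild cost in room. It reasoned that the oxygen of methoxymethyl would draw electrons away and weaken the alkene as a donor. It concluded that the cyclobutyl member would have the lower barrier and put a figure on the gap.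

What follows is electronic energy at ωB97M-V/def2-TZVP on geometries from B3LYP-D3(BJ)/def2-SVP in the gas phase, with each barrier counted from the separated molecules, wherever nothing else is named. Each member's transition state is the exo one; the endo paths are not compared here. On the ordering of the two members, the blind forecast that the cyclobutyl member would have the lower barrier does not hold: the barrier in electronic energy above the separated molecules at ωB97M-V/def2-TZVP//B3LYP-D3(BJ)/def2-SVP in the gas phase for the methoxymethyl member, 12.0 kcal/mol, is lower than that for the cyclobutyl member, 14.5 kcal/mol. As for the size of the gap, the blind forecast of 1.2 kcal/mol for the gap by which the cyclobutyl member would lie below the other, both barriers taken in electronic energy above the separated molecules at ωB97M-V/def2-TZVP//B3LYP-D3(BJ)/def2-SVP in the gas phase, came out 3.7 kcal/mol too large. With cyclobutyl on C3 in place of methoxymethyl, the barrier in electronic energy above the separated molecules at ωB97M-V/def2-TZVP//B3LYP-D3(BJ)/def2-SVP in the gas phase of the cyclobutyl member lies 2.5 kcal/mol above that of the methoxymethyl member.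

Now we turn to the transition states, and we begin with C5-C3, the forming bond at the atom that carries the change, then take O2-C6. By bond order is meant the Wiberg bond order in the IAO basis, at B3LYP-D3(BJ)/def2-SVP. The two members are about the same in the C5-C3 distance, the O2-C6 distance, the share of its change in bond order that C5-C3 has made and the share of its change in bond order that O2-C6 has made, all at the transition state. Reading each member on its own, at the transition state of the methoxymethyl member, O2-C6 and C5-C3 are about equally far along, and O2-C6 and C5-C3 are about equally far along at the transition state of the cyclobutyl member. Along the path, the transition state is central in both members.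

The step ends at the products, and the reaction energy in electronic energy between the separate, relaxed molecules of the two sides at ωB97M-V/def2-TZVP//B3LYP-D3(BJ)/def2-SVP in the gas phase for the methoxymethyl member, -34.7 kcal/mol, is lower than that for the cyclobutyl member, -31.3 kcal/mol. We close on the method that gave the geometries: the barrier in electronic energy above the separated molecules at B3LYP-D3(BJ)/def2-SVP in the gas phase for the cyclobutyl member, 9.5 kcal/mol, is higher than that for the methoxymethyl member, 6.2 kcal/mol.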